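`C[C:6]#[N+:8][N-:5][C:10](c1ccccc1)=[C:2](C)[CH3:7]`

As drawn, a methyl group sits on the nitrile carbon C6, and the hydrogen H7 belongs to a second methyl group, C7, attached at C2, in `C[C:6]#[N+:8][N-:5][C:10](c1ccccc1)=[C:2](C)[CH3:7]>>C/[CH:6]=[N:8]/[N:5]=[C:10](/c1ccccc1)[C:2](C)=[CH2:7]`. The left side is the nitrile imine `CC#[N+][N-]C(=C(C)C)c1ccccc1`, and the right side is the azine `C=C(C)/C(=N\N=C\C)c1ccccc1`. The step drawn here, read from left to right, is a [1,6] shift of hydrogen from a methyl group, cis to the dipole on the far carbon of the vinyl group, to the nitrile carbon of an N-vinyl nitrile imine, giving an azine. This shift is one of two rival steps of this nitrile imine, and this calculation does not show it to beat the other, ring closure to a 4H-pyrazole.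

The nitrile imine is a neutral molecule drawn with a formal positive charge on N8 and a formal negative charge on N5, whereas the azine is drawn with no formal charges. Counted along the chain from C7, the atoms C2, C10, N5 and N8 lie between the carbon that holds H7 on the left and the carbon that holds it on the right. H7-C6 forms and H7-C7 breaks. In the azine, N8-C6 is a double bond, where the nitrile imine has a triple bond. C7-C2 rises to a double bond, which makes C7 a methylene end. C2-C10 drops to a single bond, and C10-N5 rises to a double bond. A phenyl group stands on C10, and a further methyl group stands on C2, the carbon next to C7.

The level is B3LYP-D3(BJ)/def2-SVP in the gas phase, for geometries and harmonic frequencies too; the class is one in which one molecule becomes another; both reaction energies are taken between the reactant and the product, each at its lowest located minimum, the reactant side's energy being taken off the product side's. This step's reaction energy: -21.0 kcal/mol in electronic energy, -20.4 kcal/mol with zero-point energy; the correction is +0.6 kcal/mol. With the count of molecules unchanged no vibration is won from free motion or lost to it; each vibration holds zero-point energy even at absolute zero, and the correction comes from how stiff the vibrations are on either side. Leaving the class aside and counting all 17,607 computed steps in which one molecule becomes another, none larger than 26 non-hydrogen atoms, the median correction is 0.0 kcal/mol, four in five from -0.9 kcal/mol to +1.9 kcal/mol; where no class is known, the rule by the count of molecules adds nothing to the electronic reaction energy; keep a margin of 1.9 kcal/mol. Counting this class alone, 99 steps give a median correction of +0.7 kcal/mol, four in five between +0.3 kcal/mol and +1.0 kcal/mol; the step told here stands inside that range. With the class known, add 0.7 kcal/mol to a further step's electronic reaction energy to get the one with zero-point energy, with a margin of 0.4 kcal/mol, that range's farthest reach from its median, which covers at least four in five of the counted steps; the margins told here describe the correction's spread, not the reaction energy's accuracy; 0.4 kcal/mol on a median correction of 0.7 kcal/mol: more than half: what the class adds for a further step is the direction of the correction more than a number. On this step the rule by the count of molecules adds nothing: -21.0 kcal/mol against -20.4 kcal/mol computed, 0.6 kcal/mol apart, inside the count's margin of 1.9 kcal/mol. With the class known, -21.0 kcal/mol plus 0.7 kcal/mol comes to -20.3 kcal/mol, which leaves 0.1 kcal/mol to the computed -20.4 kcal/mol, inside the class's margin of 0.4 kcal/mol; here the class's rule comes nearer.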